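`COC(=O)[C:9]#[N+:3][N-:6]C.COC(=O)C[C:1]#[C:2]C`

Which bonds have to be made and broken among C9, N3, N6, C1 and C2 can be read from the reaction as drawn: `COC(=O)[C:9]#[N+:3][N-:6]C.COC(=O)C[C:1]#[C:2]C>>COC(=O)C[c:1]1[c:9](C(=O)OC)[n:3][n:6](C)[c:2]1C`. As drawn, from left to right, this step is a 1,3-dipolar cycloaddition of a nitrile imine to an alkyne.

The left side holds two separate molecules. The nitrile imine is a chain of three heavy atoms, C9, N3 and N6. C9 carries a methyl ester group and is joined to N3 by a triple bond. N3 bears the formal plus charge, and N6 bears the formal minus charge and a methyl group. The alkyne has its triple bond between C1 and C2. C1 carries a methylene group with a second methyl ester group on it, and C2 carries a methyl group.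

The new bonds are C9-C1 and N6-C2: two bonds form, one from each end of the nitrile imine, each to one alkyne carbon. No bond is drawn as gone outright. C9-N3 and C1-C2, triple on the left, each drop to a double bond when the product is drawn with alternating bonds.

The right side is one molecule, a pyrazole with no formal charges, and it holds every atom of both molecules on the left. Its five-membered ring runs C1, C9, N3, N6, C2 and back to C1. The ester group on C9 stands next to the methylene arm on C1. N6 and C2 are neighbours, which puts their two methyl groups on adjacent ring atoms. N3 carries no substituent.

Each reaction energy is taken between the separate, relaxed molecules of the two sides; the comparison is of electronic energies in the gas phase; the geometries come from B3LYP-D3(BJ)/def2-SVP and stay the same at both levels. The reaction energy of this step is -112.6 kcal/mol at M06-2X/def2-TZVP, -117.4 kcal/mol at ωB97M-V/def2-TZVP: the reaction energy shifts by -4.8 kcal/mol. Among the 384 steps counted for this class, the same change of level shifts the reaction energy by -4.0 kcal/mol in the median, by -5.1 kcal/mol to -3.1 kcal/mol in eight of ten; among those counted, this step lies inside that span. On a further step of the class, the reaction energy at ωB97M-V/def2-TZVP is estimated as the one at M06-2X/def2-TZVP less 4.0 kcal/mol, give or take 1.1 kcal/mol, that span's farthest reach from its median; the margin tells how well the one level can stand in for the other in this class, not how accurate either is. Applied to this step, the rule turns -112.6 kcal/mol into -116.6 kcal/mol (less 4.0 kcal/mol); at ωB97M-V/def2-TZVP the calculation gives -117.4 kcal/mol, a gap of 0.8 kcal/mol, inside the margin.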